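The two partners are `[CH2:7]=[O+:4][O-:6]`, a three-atom unit of C7, O4 and O6 with hydrogens alone on C7, and the cyclic enone `C[C:1]1=[CH:5]CCCC1=O`. In the enone C1 bears a methyl group and sits next to the ring ketone, while C5 bears one hydrogen and a ring methylene group. In the product `C[C@:1]12[CH2:7][O:4][O:6][C@H:5]1CCCC2=O` the bonds C7-C1 and O6-C5 are new bonds, and C1-C5 and C7-O4 drop to single bonds; a five-membered ring that keeps the oxygen-oxygen bond is fused to the cyclohexanone.

The forecaster reasoned that O6 would seek C5, which it thought to be polarised by the ketone, and that C7 would then go to C1. It reasoned that a dipole of this kind should react readily, but that the methyl group on C1 should make the approach somewhat harder. For the reaction energy the forecaster argued that two sigma bonds would replace a pi bond and the weak bonding within the dipole, so that a great deal of energy should be released.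

A convention is needed at this point: energies are given in electronic energy at ωB97M-V/def2-TZVP//B3LYP-D3(BJ)/def2-SVP in the gas phase, unless something else is named, and a barrier is counted from the separated molecules. For the exo saddle point the calculation gives a barrier of -4.2 kcal/mol in electronic energy above the separated molecules at ωB97M-V/def2-TZVP//B3LYP-D3(BJ)/def2-SVP in the gas phase. The blind forecast of 11.0 kcal/mol for the barrier in electronic energy above the separated molecules at ωB97M-V/def2-TZVP//B3LYP-D3(BJ)/def2-SVP in the gas phase was 15.2 kcal/mol too high. The energy of the ring closure itself is a reaction energy of -66.5 kcal/mol in electronic energy between the separate, relaxed molecules of the two sides at ωB97M-V/def2-TZVP//B3LYP-D3(BJ)/def2-SVP in the gas phase. On that quantity, the blind forecast of -52.0 kcal/mol for the reaction energy in electronic energy between the separate, relaxed molecules of the two sides at ωB97M-V/def2-TZVP//B3LYP-D3(BJ)/def2-SVP in the gas phase was 14.5 kcal/mol too high.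

The same saddle point carries other numbers once the kind of energy is changed. With vibrations included at their simplest, the computed value is a barrier of -2.6 kcal/mol in electronic energy with zero-point energy above the separated molecules at ωB97M-V/def2-TZVP//B3LYP-D3(BJ)/def2-SVP in the gas phase, and the thermal step beyond it leads to a barrier of -3.2 kcal/mol in enthalpy above the separated molecules at ωB97M-V/def2-TZVP//B3LYP-D3(BJ)/def2-SVP in the gas phase. The free energy comes out as a barrier of 9.7 kcal/mol in free energy (harmonic, 1 atm) above the separated molecules at ωB97M-V/def2-TZVP//B3LYP-D3(BJ)/def2-SVP in the gas phase. Treating the low modes differently yields a barrier of 9.9 kcal/mol in free energy (low modes after Grimme, 1 atm) above the separated molecules at ωB97M-V/def2-TZVP//B3LYP-D3(BJ)/def2-SVP in the gas phase. The standard state of a free energy is the reference concentration or pressure that every species is assigned, and for dissolved species it is by custom one mole per litre. At that concentration the harmonic result is a barrier of 7.8 kcal/mol in free energy (harmonic, 1 M) above the separated molecules at ωB97M-V/def2-TZVP//B3LYP-D3(BJ)/def2-SVP in the gas phase.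

There remains the starting point of the count. The partners form a complex ahead of the saddle point, and from it the optimised structures give a barrier of 2.6 kcal/mol in electronic energy above the complex of the two partners at ωB97M-V/def2-TZVP//B3LYP-D3(BJ)/def2-SVP in the gas phase. In free energy the corresponding figure is a barrier of 4.9 kcal/mol in free energy (harmonic, 1 atm) above the complex of the two partners at ωB97M-V/def2-TZVP//B3LYP-D3(BJ)/def2-SVP in the gas phase.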